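A: The forecaster's first thought on seeing `C[CH:1](C)/[N:3]=[N:6]\[C:5](=O)O` was that C1 and C5 would have to meet across the azo unit. It reasoned that the two carbons already stand on the same side of the double bond between the nitrogens, and it thought that this alone would make a closure possible.

B: What has to happen, as drawn?

A: The products are `C[CH:1](C)[C:5](=O)O` and `[N:6]#[N:3]`. C1-C5 forms. C1-N3 breaks. C5-N6 breaks. The isopropyl carbon ends up on the carboxyl carbon, and the two nitrogens leave as one molecule. The four reacting atoms form a ring of four at the transition state.

B: How did the forecaster get from there to a barrier?

A: The forecaster reasoned that a four-centre arrangement would be an awkward one, since the angles at both nitrogens should have to contract. It expected the climb to be eased by the two substituents. The forecaster mistakenly thought the acyl-nitrogen bond would be weaker than an alkyl-nitrogen bond, though acyl-nitrogen bonds are usually the stronger. It also reasoned that the carboxyl carbon could take up electron density from the arriving C1, and that the two methyl groups should make the secondary carbon a good migrating group.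

B: And the place of the saddle point along the way?

A: The forecaster argued that the release of dinitrogen should keep the transition state from being late. It reasoned as well that the geometric reorganisation would be large, so it expected a central one.

B: The lengths?

A: The forecaster pictured the new carbon-carbon contact as only partly made at the saddle. It expected the bond from the carboxyl carbon to its nitrogen to be stretched but still largely intact.

B: Then to the optimised structures. Where do the two carbon-nitrogen bonds start?

A: The reactant minimum has C1-N3 at 1.48 Å at the reactant end of the path and C5-N6 at 1.45 Å.

B: And the new bond at the saddle point?

A: There the geometry shows C1-C5 at 2.16 Å at the transition state. On that distance, the forecast of 2.15 Å for C1-C5 is 0.01 Å shorter than the calculated value and counts as a hit. For reference, the acid has C1-C5 at 1.52 Å at the product end of the path.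

B: Now the carboxyl side.

A: The saddle-point geometry places C5-N6 at 1.70 Å at the transition state. The forecast of 1.80 Å for C5-N6 is 0.10 Å longer than the calculated value and counts as a hit.

B: What of the isopropyl side?

A: C5-N6 at the transition state, 1.70 Å, is shorter than C1-N3, 2.19 Å.

B: Lengths are one gauge. Is there a second?

A: Yes, and a word on its definition belongs here: bond orders are Wiberg bond orders in the IAO basis and charges are IAO charges, at B3LYP-D3(BJ)/def2-SVP. By that gauge, the bond order of C1-N3 at the transition state, 0.34, is smaller than that of C5-N6, 0.54. The new bond carries a bond order of 0.32 for C1-C5 at the transition state, and the departing pair shows a bond order of 2.29 for N6-N3.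

B: How far has each bond come?

A: C1-N3 stands at 65% of its change in bond order, while C5-N6 stands at 45% of its change in bond order. For the bond between the carbons, C1-C5 stands at 33% of its change in bond order.

B: Averaged?

A: The three forming and breaking bonds have made 48% of their change in bond order on average. Regarding where the saddle point lies, the blind forecast that the transition state would be central holds: the transition state is central.

B: Does the path pause anywhere?

A: The path has a single stage.

B: Do the charges on the two carbons move?

A: On the isopropyl carbon the analysis assigns a charge of -0.01 e on C1 at the reactant end of the path and a charge of -0.14 e on C1 at the transition state. The carboxyl carbon carries a charge of 0.56 e on C5 at the reactant end of the path and a charge of 0.56 e on C5 at the transition state.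

B: Then the energies. What is the convention?

A: Throughout, barriers are counted from the minimum at the reactant end of the path; unless something else is named they are given in electronic energy, in the gas phase, at ωB97M-V/def2-TZVP//B3LYP-D3(BJ)/def2-SVP.

B: What does the loss of dinitrogen come to?

A: From end to end the calculation finds a reaction energy of -63.9 kcal/mol in electronic energy between the minima at the two ends of the path at ωB97M-V/def2-TZVP//B3LYP-D3(BJ)/def2-SVP in the gas phase.

B: How high is the climb?

A: The four-membered saddle point stands at a barrier of 75.6 kcal/mol in electronic energy above the minimum at the reactant end of the path at ωB97M-V/def2-TZVP//B3LYP-D3(BJ)/def2-SVP in the gas phase. The blind forecast of 40.0 kcal/mol for the barrier in electronic energy above the minimum at the reactant end of the path at ωB97M-V/def2-TZVP//B3LYP-D3(BJ)/def2-SVP in the gas phase lies 35.6 kcal/mol under the calculated value.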